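What has to happen to the bonds in `O=[C:7]=[CH:2]Br.FC[CH:9]=[O:1]>>O=[C:7]1[C@H:2](Br)[C@H:9](CF)[O:1]1`, and how far along its path does the saddle point of this step lie?

Start with the two bonds that have to be made: C2-C9 and C7-O1. Two double bonds have to give up one order each: C2-C7 drops to a single bond, and C9-O1 drops to a single bond. Every atom on the left is still present on the right.

As drawn, from left to right, this step is a [2+2] cycloaddition of a ketene with a carbonyl compound to a beta-lactone.

Now let us go through the molecules one by one. On the left stands the ketene `O=[C:7]=[CH:2]Br`. C7 is its middle carbon, with a double bond to an oxygen that carries no label on one side and a double bond to C2 on the other. C7 bears no further group. C2, the end carbon, bears one hydrogen and one bromine.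

Its partner is the aldehyde `FC[CH:9]=[O:1]`. C9 is the carbonyl carbon and O1 the carbonyl oxygen. C9 bears one hydrogen and a fluoromethyl group. The bromine therefore stands directly on the reacting atom C2, while the fluorine stands one carbon away from the reacting atom C9.

Next, pair the atoms. C2 of the ketene joins C9 of the aldehyde, a bond between two carbons. C7 of the ketene joins O1, a bond between carbon and oxygen. Each new bond links one molecule to the other.

The beta-lactone on the right is `O=[C:7]1[C@H:2](Br)[C@H:9](CF)[O:1]1`. Its drawn structure holds a four-membered ring. Walking round it, you pass C7, C2, C9 and O1, and then return to C7. C7 keeps its double bond to the unlabelled oxygen, so the ring carries a carbonyl group at C7, and O1 is the ring oxygen. C2 still bears its bromine and its hydrogen, and C9 still bears its hydrogen and its fluoromethyl group. These two substituted carbons are neighbours in the ring, and the drawing gives a defined configuration at each.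

Counting neighbours is a useful check. C2 has three on the left and four on the right, and so does C9. C7 has two on the left and three on the right. O1 has one on the left and two on the right.

Energies are electronic, at B3LYP-D3(BJ)/def2-SVP in the gas phase, counted from the complex of the two partners; how far a bond has come means the share made of its change in Wiberg bond order between the path's two ends.

22.4 kcal/mol up to the saddle point, -29.8 kcal/mol from end to end of the path.

The saddle point has C2-C9 at 2.21 Å (bond order 0.31) and C7-O1 at 1.90 Å (bond order 0.34).

The 342 steps of its class, computed alike, have a median of 34% for how far the two forming bonds have come at the saddle point, and eight of ten lie between 29% and 41%; here it is 32% on the mean: this step lies inside that span.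

Cut in two at their median reaction energy, -30.7 kcal/mol, these steps part so: the more downhill half has its saddle points at a median of 32%, the other half at 36%: 4 points apart, the more downhill half the less far along, but step by step the tie is weak (a correlation of +0.33 between reaction energy and progress; under +0.50): in this class the two halves do not part clearly; this step is of the less downhill half.

Three classes, computed alike and ordered by their median reaction energies, each with that median and, behind it, the median of how far the bonds have come at its saddle points: a loss of carbon dioxide from a dioxazolone to an isocyanate (the Lossen type), 65 steps: -46.0 kcal/mol, 45%; this step's class, 342 steps: -30.7 kcal/mol, 34%; a cheletropic loss of carbon monoxide from a cyclic ketone to a diene, 333 steps: +28.4 kcal/mol, 58%.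

In this step's class the bonds have come within 7 points of the class's median in eight of ten or more of the steps: so much to allow for on a next step of the class.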